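Which carbon of `C#CCF` takes the sulfur when `CSO` adds across its triple bond? With labels on the reacting atoms, the partners are `FC[C:4]#[CH:9]` and `C[S:2][OH:3]`. C4 bears the fluoromethyl group and C9 is the terminal carbon with a hydrogen of its own. S2 carries a methyl group and is bonded to O3, and O3 holds H3.

Two ways lie open from this one pair, and they differ in which carbon receives which atom. In one, drawn as `FC[C:4]#[CH:9].C[S:2][OH:3]>>C[S@:2]([C:4](CF)=[CH2:9])=[O:3]`, C4-S2 forms, C9-H3 forms and O3-H3 breaks, and the product is `[CH2:9]=[C:4](CF)[S@@:2](C)=[O:3]`. There C4 holds sulfur and the fluoromethyl group, and C9 becomes a methylene end. In the other, drawn as `FC[C:4]#[CH:9].C[S:2][OH:3]>>C[S@:2](/[CH:9]=[CH:4]/CF)=[O:3]`, C9-S2 forms, C4-H3 forms and O3-H3 breaks, and the product is `C[S@@:2](=[O:3])/[CH:9]=[CH:4]/CF`. There C9 holds sulfur and one hydrogen of its own, and C4 holds the former H3 and the fluoromethyl group. On both routes O3 stays on S2, two bonds form, one breaks, the S2-O3 single bond becomes a double bond, and the carbon-carbon triple bond ends as a double bond. The discussion concerns two computed transition states from the same pair of molecules, and its claims stay with them. How far has each path come at its transition state? How high does each barrier stand above the shared starting point? What sets the two transition states apart?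

Two quantities serve for the comparison of the structures: charges are IAO charges and bond orders are Wiberg bond orders in the IAO basis, at B3LYP-D3(BJ)/def2-SVP. On the path that places sulfur on C4, on average the three forming and breaking bonds stand at 40% of their change in bond order at the transition state of the sulfur at more substituted carbon path. On the path that places sulfur on C9, on average the three forming and breaking bonds stand at 35% of their change in bond order at the transition state of the sulfur at less substituted carbon path.

With both transition states in view, the question of barrier heights comes next, and energies are given in electronic energy at ωB97M-V/def2-TZVP//B3LYP-D3(BJ)/def2-SVP in the gas phase and a barrier is counted from the separated molecules, unless something else is named. The calculation finds that the barrier in electronic energy above the separated molecules at ωB97M-V/def2-TZVP//B3LYP-D3(BJ)/def2-SVP in the gas phase on the sulfur at less substituted carbon path, 11.0 kcal/mol, and that on the sulfur at more substituted carbon path, 12.0 kcal/mol, are about the same. Stated as a gap, the barrier in electronic energy above the separated molecules at ωB97M-V/def2-TZVP//B3LYP-D3(BJ)/def2-SVP in the gas phase of the sulfur at more substituted carbon path and that of the sulfur at less substituted carbon path lie 1.0 kcal/mol apart, which counts as about the same. On the opening question, the sulfur at less substituted carbon path and the sulfur at more substituted carbon path lie too close to name a winner.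

What then separates the two transition states? One contrast lies in the synchronicity: the synchronicity at the transition state of the sulfur at more substituted carbon path, 0.95, is larger than that at the transition state of the sulfur at less substituted carbon path, 0.81. Position on the path is the next question, and the transition state of the sulfur at more substituted carbon path is central, while the transition state of the sulfur at less substituted carbon path is early.

Which bonds stand where within each structure? O3-H3 and C9-H3 are about equally far along at the transition state of the sulfur at more substituted carbon path. Turning to the other path, at the transition state of the sulfur at less substituted carbon path, C9-S2 is further along than C4-H3, and C9-S2 is further along than O3-H3 at the transition state of the sulfur at less substituted carbon path. Between its two bonds to hydrogen, at the transition state of the sulfur at less substituted carbon path, O3-H3 and C4-H3 are about equally far along.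

Where does charge sit on the two carbons of the former triple bond? On the path that places sulfur on C4, the calculation has C9 with a charge of -0.34 e at the transition state of the sulfur at more substituted carbon path and C4 with a charge of -0.05 e. On the path that places sulfur on C9, the two carbons appear as C4 with a charge of -0.20 e at the transition state of the sulfur at less substituted carbon path and C9 with a charge of -0.21 e. For the remaining reacting atoms, the two paths are about the same in the charge on S2, the charge on O3 and the charge on H3, all at the transition state.

For the two products, the reaction energy in electronic energy between the separate, relaxed molecules of the two sides at ωB97M-V/def2-TZVP//B3LYP-D3(BJ)/def2-SVP in the gas phase on the sulfur at less substituted carbon path, -34.2 kcal/mol, and that on the sulfur at more substituted carbon path, -33.2 kcal/mol, are about the same. One further comparison remains: the barrier in electronic energy above the separated molecules at B3LYP-D3(BJ)/def2-SVP in the gas phase on the sulfur at less substituted carbon path, 5.8 kcal/mol, and that on the sulfur at more substituted carbon path, 6.2 kcal/mol, are about the same.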